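`C[C:9](=[O:1])[C:4](c1ccncc1)=[C:7]=[O:10].C[C:5]#[CH:3]>>C[c:9]1[o:1][c:5](C)[cH:3][c:7](=[O:10])[c:4]1-c1ccncc1`

`C[C:9](=[O:1])[C:4](c1ccncc1)=[C:7]=[O:10].CO[C:5]#[CH:3]>>CO[c:5]1[o:1][c:9](C)[c:4](-c2ccncc2)[c:7](=[O:10])[cH:3]1`

Each of the two reactions drawn here, read from left to right, is a [4+2] cycloaddition of an alpha-oxoketene with an alkyne to a 4H-pyran-4-one.

The two reactions differ at one position: the group on C5 of the alkyne, a methyl group in the methyl member and a methoxy group, bonded through its oxygen, in the methoxy member. The other alkyne carbon, C3, carries a hydrogen atom in both. The alpha-oxoketene is common to both members. Its C4 carries a pyridine ring, attached at the position opposite the ring nitrogen, and an acetyl group, whose carbonyl carbon is C9 and whose oxygen is O1. C4 is also double-bonded to C7, which is double-bonded in turn to O10.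

In both members two bonds form: O1-C5 joins the acetyl oxygen to the substituted alkyne carbon, and C7-C3 joins the ketene carbon to the alkyne carbon bearing hydrogen. No bond breaks as drawn. The changed group therefore stands directly on C5, an atom that gains a bond. In the drawn product, O1-C9 drops to a single bond, C9-C4 rises to a double bond, C4-C7 drops to a single bond and C5-C3 drops to a double bond.

Each product is a pyranone, whose six-membered ring holds one oxygen and five carbons. Its ring runs O1, C5, C3, C7, C4, C9: O10 stands on C7 as the ring ketone, the pyridine ring on C4, a methyl group on C9, and the varied group on C5.

The geometries come from the gas phase for both media; no lower barrier is named where the two lie within 1.0 kcal/mol; electronic energy and the level B3LYP-D3(BJ)/def2-SVP apply to every barrier here; for either member a barrier is the height above the separated molecules.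

For the methyl member the barrier in the gas phase is 14.2 kcal/mol, for the methoxy member it is 5.3 kcal/mol, a gap of 8.9 kcal/mol with the methoxy member as the lower.

In a conductor-like polarizable continuum model of toluene one finds a barrier of 15.1 kcal/mol for the methyl member and of 6.8 kcal/mol for the methoxy member; between the two lies a gap of 8.3 kcal/mol, the methoxy member being the lower.

The barriers move by +0.9 kcal/mol for the methyl member and by +1.5 kcal/mol for the methoxy member between the gas phase and the conductor-like model of toluene; with its sign, as the methoxy member's barrier less the methyl member's, the gap reads -8.9 kcal/mol and then -8.3 kcal/mol: a move of 0.6 kcal/mol.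

For the 299 pairs counted in this class, which 216 reactions make up, a gap moves by 0.2 kcal/mol in the median where a barrier moves by 1.4 kcal/mol (sizes alone), and by 0.4 kcal/mol or less in eight pairs of ten; counted over the 196 pairs whose gap is called in the gas phase: the same order in the conductor-like model of toluene in 181, the other order in none, too close to call in 15; this pair is one of those counted.

Turning to a further pair of the class, carry the gap over from the gas phase to the conductor-like model of toluene unchanged and allow 0.4 kcal/mol, which covers eight cases of ten; a barrier by itself moves by 1.4 kcal/mol in the median, at least twice as far as a gap (0.2 kcal/mol); what is counted is what the change of medium does to a pair's gap, not the error of the continuum model.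

This pair's gap moves by 0.6 kcal/mol, beyond the allowance of 0.4 kcal/mol; and the order stands: the lower barrier is the methoxy member's in the gas phase and in the conductor-like model of toluene.

How often such an estimate holds was counted on some computed cases of the class; for further cases it may hold less often.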